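Which bonds form and which break in `N[C:1](N)([C:14](=O)O)[CH2:2][NH2:7]>>N[C:1](N)=[CH2:2].O=[C:14](O)[NH2:7]`? Call that the first reaction, and read it atom by atom, taking no word on trust. On the left stands one molecule, an amino acid. C14 is the carbon of its carboxylic acid group, with a doubly bonded oxygen and a hydroxyl group. C1 is the carbon next to it, and C1 bears two amino groups of its own. C2 is a methylene carbon on C1, and C2 carries the third amino group through N7. That makes four named atoms, and each has to be checked on the right of the arrow.

On the right stand two molecules. One is an alkene: C1 still bears its two amino groups, and C2 is now a methylene end. The other is carbamic acid: C14 still holds its doubly bonded oxygen and its hydroxyl group, and its third partner is N7, with the two hydrogens that N7 had at the start.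

Now the bonds by name. C14-N7 forms, and it is the one new bond. C1-C14 breaks, which parts the acid carbon from the carbon that held it. C2-N7 breaks, which parts the amino group from its methylene carbon. C1-C2 rises to a double bond. The count is one bond formed, two broken, one changed in order, and N7 has swapped C2 for C14 as its carbon partner. At the transition state the reacting atoms C1, C2, N7 and C14 form a ring of four atoms. No hydrogen stands among them. The amino acid has nine bonds to hydrogen, six on its nitrogens, two on C2 and one in the hydroxyl group, and all nine stand on the right of the arrow with the same partners.

And in `C[C:5]([C:8](=O)[CH:11](C)[CH3:3])=[CH2:12]>>C[CH:11]=[CH2:3].C[C:5](=[C:8]=O)[CH3:12]`, the second reaction? The left side again holds one molecule, this time a ketone. C8 is its carbonyl carbon. On one side of C8 stands C5, an alkene carbon that bears a methyl group and is doubly bonded to the methylene end C12. On the other side of C8 stands C11, a carbon with one hydrogen and two methyl groups. C3 is the carbon of one of those methyl groups, and H3 is one of the three hydrogens on C3.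

The right side holds two molecules. One is propene: C11 keeps its other methyl group and one hydrogen, and C3 is now a methylene end with two hydrogens. The other is a ketene: C8 keeps its oxygen, and C5 bears two methyl groups, the one it had at the start and a new one made of C12 and H3.

Again the bonds by name. C12-H3 forms, and C3-H3 breaks, so H3 has moved from C3 to C12. C11-C8 breaks, and the ketone comes apart at the carbon beside its carbonyl group. C11-C3 rises to a double bond. C8-C5 rises to a double bond. C5-C12 drops to a single bond. The count is one bond formed, two broken, three changed in order. At the transition state the reacting atoms C12, C5, C8, C11, C3 and H3 form a ring of six atoms. The ketone has twelve bonds to hydrogen, every one of them from carbon, and twelve stand on the right of the arrow, with H3 on a new carbon.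

Set the two drawings next to each other and check what they share. Each starts as one neutral molecule and ends as two. Each has one bond that forms and two that break. In each, a carbonyl carbon parts from a carbon neighbour, and a new carbon-carbon double bond stands at the end.

The differences are as plain. The amino acid carries three amino groups and a hydroxyl group; the ketone has one atom that is neither carbon nor hydrogen, its carbonyl oxygen. The atom that changes partners is a nitrogen in the amino acid and a hydrogen in the ketone. The amino acid has no carbon-carbon double bond at the start, and the ketone has one.

Two molecules this unlike need justifying as a pair: in the second reaction a hydrogen is among the atoms whose bonds form or break, in the first reaction none is; both start from one molecule and end as more than one; the two are paired because their electronic barriers lie within 5.0 kcal/mol, their heavy atoms within three, they share no molecule and are not of one class.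

Each barrier is counted from the minimum at the reactant end of the path; all stand at ωB97M-V/def2-TZVP on geometries from B3LYP-D3(BJ)/def2-SVP in the gas phase. Temperature 298.15 K; zero-point and thermal terms from a frequency calculation at B3LYP-D3(BJ)/def2-SVP.

The barrier of the first reaction, kind by kind, in kcal/mol: 70.6 (electronic energy), 67.8 (with zero-point energy), 67.5 (enthalpy), 68.2 (free energy, harmonic, 1 atm), 68.2 (free energy, low modes after Grimme, 1 M).

From electronic energy to free energy, the second reaction's barrier in kcal/mol reads 66.9 (electronic energy), 62.2 (zero-point energy added), 62.0 (enthalpy), 62.6 (free energy, harmonic, 1 atm), 62.3 (free energy, low modes after Grimme, 1 M).

Go back to the left of each arrow: one amino acid molecule in the first reaction, one ketone molecule in the second. From 1 atm to 1 M neither free-energy barrier moves: in each reaction one species becomes one saddle point. Apart from the standard state, the last step moves the first reaction's barrier by about 0.0 and the second's by about -0.2 kcal/mol: the low modes' treatment after Grimme.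

The first reaction's barrier is the higher in both: by 3.7 kcal/mol in electronic energy and by 5.9 kcal/mol in free energy (low modes after Grimme, 1 M), a gap wider by 2.2 kcal/mol. Zero-point energy changes the first reaction's barrier less the second's by +1.9, the step to enthalpy by -0.1, the step to free energy by +0.1 and the last step by +0.3 kcal/mol: +2.2 kcal/mol in all, from +3.7 kcal/mol in electronic energy to +5.9 kcal/mol in free energy (low modes after Grimme, 1 M); a plus raises the first reaction's barrier against the second's. The largest of the four parts is that of zero-point energy; among pairs of this kind (a hydrogen at the changing bonds in one reaction alone; both from one molecule to more than one) drawn as this one is, computed alike, in which one step leads at all, it is that step in 81 of every 100. Adding zero-point energy moves the second reaction's barrier by -4.7 and the first reaction's by -2.8 kcal/mol: the second reaction's step is the lower by 1.9 kcal/mol.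

In the ketone, C3-H3 breaks at one of the two methyl groups on C11, and C11 stands next to the carbonyl carbon C8. In the calculation, above 2,500 cm-1 the first reaction has nine modes in the reactant and nine at the saddle point, the second twelve and eleven; in both the first count equals the number of bonds to hydrogen atoms; C3-H3, the one bond to hydrogen that breaks in the second reaction, stands beside one such mode that is missing at its saddle point; the first reaction has no bond to hydrogen that breaks and keeps every such mode. Back on the two drawings, with the bonds to hydrogen on one side and everything else on the other, the first reaction's zero-point step has -0.6 from the modes above 2,500 cm-1 and -2.2 kcal/mol from all other modes together, the second's -4.6 and -0.1 kcal/mol: the part of the modes above 2,500 cm-1 is the lower in the second reaction, by 4.0 kcal/mol. For the amino acid and the ketone as drawn, the zero-point step is the lower where a hydrogen is among the atoms whose bonds form or break, as in 82 of 100 pairs of this kind; here every pair of the kind is counted, whichever step leads, and only the two zero-point steps are compared. Stretches of bonds to hydrogen make up the modes above 2,500 cm-1; the second reaction's saddle point has one such stretch fewer than the reactant, that of the bond to hydrogen that breaks, and that stretch's zero-point energy comes off the barrier; the modes above 2,500 cm-1 put 4.0 kcal/mol between the two zero-point steps, and all other modes together take back 2.1 kcal/mol of it.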